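How far does the barrier of `[H]/N=[CH:3]/[CH:9]=O.C[CH:8]=[CH2:1]>>[H]/N=[CH:3]/[CH2:1][C@H:8](C)[CH:9]=O` move when the same step is computed by two kinds of calculation, and what does that tell me about a next step of its kind?

Start with the bonds that have to be made and broken: C8-C9 forms, C1-C3 forms, C9-C3 breaks, and C8-C1 drops to a single bond. Steps of two public data sets, computed anew, with the same pattern of forming, breaking and order-changing bonds between the same elements make up its class.

Now take the two molecules in turn. One is a chain of four heavy atoms. A nitrogen bearing one hydrogen is double-bonded to C3, C3 bears one hydrogen and is joined by a single bond to C9, and C9 bears one hydrogen and a doubly bonded oxygen. One end of this molecule is therefore an imine and the other an aldehyde, and the bond that breaks, C9-C3, is the single bond joining those two carbons.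

The other molecule is propene. C1 is its methylene end, C8 bears one hydrogen and the methyl group, and C8-C1 is its double bond. Both carbons of that double bond carry only carbon and hydrogen, while C3 and C9 each carry a doubly bonded heteroatom. No atom in either molecule has a formal charge as drawn.

At the saddle point, the reacting atoms C1, C3, C9 and C8 form a ring of four atoms. The methyl group stays on C8, the oxygen stays on C9, and the nitrogen stays on C3.

The product is an open chain that holds every atom of the two reactants, with C1 and C8 now standing between the imine and the aldehyde. C3 now bears the methylene carbon C1, and C8 now bears the aldehyde carbon C9 and is drawn as a stereocentre.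

On geometries from B3LYP-D3(BJ)/def2-SVP throughout: electronic energies in the gas phase, with barriers from the separated molecules. Between M06-2X/def2-TZVP and ωB97M-V/def2-TZVP this step's barrier moves by +1.2 kcal/mol: from 59.2 kcal/mol to 60.4 kcal/mol. That move has a median of +0.1 kcal/mol in its class (189 steps computed alike) and runs from -1.0 kcal/mol to +1.5 kcal/mol in eight of ten: this step lies inside that span. The class's median move, +0.1 kcal/mol, is small: what counts on a next step of this class computed alike is the allowance: the barrier at M06-2X/def2-TZVP with the median added came within 1.4 kcal/mol of the barrier at ωB97M-V/def2-TZVP in eight of ten or more of these steps. On this step itself 59.2 kcal/mol with the median added gives 59.3 kcal/mol, 1.1 kcal/mol from the 60.4 kcal/mol at ωB97M-V/def2-TZVP: within that allowance; taken as it is, the barrier at M06-2X/def2-TZVP misses that at ωB97M-V/def2-TZVP by 1.2 kcal/mol; this step is itself among the 189 steps counted.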